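In `C[C:9](=[O:3])/[CH:2]=[C:4](/C1OCCO1)[CH3:1]`, C4 bears the methyl carbon C1, which holds H1, and a five-membered ring with two oxygen atoms. C2 bears one hydrogen and joins C4 to C9. C9 bears a second methyl group and the carbonyl oxygen O3. The step as drawn is `C[C:9](=[O:3])/[CH:2]=[C:4](/C1OCCO1)[CH3:1]>>C/[C:9]([OH:3])=[CH:2]/[C:4](C1OCCO1)=[CH2:1]`. The step drawn here, read from left to right, is a [1,5] sigmatropic shift of hydrogen from a methyl group, cis to the carbonyl group, to the oxygen of an enone or enal, giving a dienol. At the migrating hydrogen, the H1-C1 bond breaks and the H1-O3 bond forms. Along the chain between these two ends, C1-C4 rises to a double bond, C4-C2 drops to a single bond, C2-C9 rises to a double bond and C9-O3 drops to a single bond. The saddle point and the minima on both sides were optimised at B3LYP-D3(BJ)/def2-SVP, and every other level in this account is a single point on those geometries. How high is the barrier to this transfer of H1, and how far does the number differ from level to level? What does each level give for the reaction energy?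

The level is B3LYP-D3(BJ)/def2-SVP in the gas phase and the energies are given in electronic energy, unless something else is named; a barrier is counted from the reactant at its lowest located minimum. The transfer of H1 from C1 to O3 meets a 28.7 kcal/mol barrier above the reactant at its lowest located minimum, in electronic energy at B3LYP-D3(BJ)/def2-SVP in the gas phase. The first single point gives a 33.6 kcal/mol barrier above the reactant at its lowest located minimum, in electronic energy at M06-2X/6-31G(d)//B3LYP-D3(BJ)/def2-SVP in the gas phase. The second single point, with another basis set, gives a 31.1 kcal/mol barrier above the reactant at its lowest located minimum, in electronic energy at M06-2X/6-311+G(d,p)//B3LYP-D3(BJ)/def2-SVP in the gas phase. The third gives a 27.4 kcal/mol barrier above the reactant at its lowest located minimum, in electronic energy at PBE0-D3(BJ)/def2-TZVP//B3LYP-D3(BJ)/def2-SVP in the gas phase.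

Now the product side. The step carries a reaction energy between the reactant and the product, each at its lowest located minimum, in electronic energy at B3LYP-D3(BJ)/def2-SVP in the gas phase that comes to 6.8 kcal/mol. The first single point returns a reaction energy between the reactant and the product, each at its lowest located minimum, in electronic energy at M06-2X/6-31G(d)//B3LYP-D3(BJ)/def2-SVP in the gas phase that comes to 10.4 kcal/mol. The second returns a reaction energy between the reactant and the product, each at its lowest located minimum, in electronic energy at M06-2X/6-311+G(d,p)//B3LYP-D3(BJ)/def2-SVP in the gas phase that comes to 6.4 kcal/mol. The third returns a reaction energy between the reactant and the product, each at its lowest located minimum, in electronic energy at PBE0-D3(BJ)/def2-TZVP//B3LYP-D3(BJ)/def2-SVP in the gas phase that comes to 6.7 kcal/mol.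

How far does each single point lie from the geometry's own level for the barrier? Taking them in the same order, set against B3LYP-D3(BJ)/def2-SVP, M06-2X/6-31G(d)//B3LYP-D3(BJ)/def2-SVP raises the barrier, counted from the reactant at its lowest located minimum, by 4.9 kcal/mol, both in electronic energy in the gas phase. For the second single point, set against B3LYP-D3(BJ)/def2-SVP, M06-2X/6-311+G(d,p)//B3LYP-D3(BJ)/def2-SVP raises the barrier, counted from the reactant at its lowest located minimum, by 2.4 kcal/mol, both in electronic energy in the gas phase. For the third, set against B3LYP-D3(BJ)/def2-SVP, PBE0-D3(BJ)/def2-TZVP//B3LYP-D3(BJ)/def2-SVP lowers the barrier, counted from the reactant at its lowest located minimum, by 1.3 kcal/mol, both in electronic energy in the gas phase.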